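I start with what is drawn. The reactant is `C=[CH:2][N:3](C)/[C:5](C)=[O+:6]\[NH-:4]`. N3 carries three carbon groups: a methyl group, the vinyl carbon C2, and C5. C2 is the inner carbon of a vinyl group, with a terminal methylene next to it. C5 bears a methyl group of its own and is drawn with a double bond to O6. O6 has a formal positive charge. It is bonded to N4, which carries one hydrogen and a formal negative charge. So plus and minus sit on neighbouring atoms.

Now the product, `C=[CH:2][NH:4][O:6]/[C:5](C)=[N:3]/C`. The vinyl group has moved. C2 is now attached to N4. N3 keeps its methyl group and is drawn with a double bond to C5. O6 links C5 and N4 by single bonds. The formal charges are gone.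

I list the changes. N4-C2 forms. C2-N3 breaks. C5-N3 rises to a double bond. C5-O6 drops to a single bond. Two bonds are made or lost, and two change their order.

I trace the atoms involved: C2, N3, C5, O6, N4, and back to C2. At the saddle point the reacting atoms form a ring of five atoms. I fix that and move on.

Now I need energies, and with them a convention. For everything that comes next, the level is B3LYP-D3(BJ)/def2-SVP in the gas phase and the energies are given in electronic energy, unless something else is named; a barrier is counted from the minimum at the reactant end of the path. The saddle point and the minima on both sides were optimised there, and every other level is a single point on those geometries.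

How high is the climb for this vinyl shift? The calculation gives a barrier of 8.6 kcal/mol in electronic energy above the minimum at the reactant end of the path at B3LYP-D3(BJ)/def2-SVP in the gas phase. What lies at the other end of the path? The calculation gives a -32.8 kcal/mol reaction energy in electronic energy between the minima at the two ends of the path at B3LYP-D3(BJ)/def2-SVP in the gas phase.

How much does the number move when the level changes? I begin by taking the dispersion term away. The calculation then gives a barrier of 8.9 kcal/mol in electronic energy above the minimum at the reactant end of the path at B3LYP/def2-SVP//B3LYP-D3(BJ)/def2-SVP in the gas phase. As for the term itself, at B3LYP-D3(BJ)/def2-SVP, in electronic energy, the D3(BJ) dispersion term moves the barrier, counted from the minimum at the reactant end of the path, by 0.3 kcal/mol, which counts as about the same. The reaction energy comes out as a -34.5 kcal/mol reaction energy in electronic energy between the minima at the two ends of the path at B3LYP/def2-SVP//B3LYP-D3(BJ)/def2-SVP in the gas phase.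

Next level. The single points give a barrier of 7.2 kcal/mol in electronic energy above the minimum at the reactant end of the path at M06-2X/def2-TZVP//B3LYP-D3(BJ)/def2-SVP in the gas phase. Against the geometry's own level, going from B3LYP-D3(BJ)/def2-SVP to M06-2X/def2-TZVP//B3LYP-D3(BJ)/def2-SVP, in electronic energy in the gas phase, lowers the barrier, counted from the minimum at the reactant end of the path, by 1.4 kcal/mol. For the two ends of the path the calculation gives a -36.8 kcal/mol reaction energy in electronic energy between the minima at the two ends of the path at M06-2X/def2-TZVP//B3LYP-D3(BJ)/def2-SVP in the gas phase.

One level remains. Here the single points give a barrier of 5.6 kcal/mol in electronic energy above the minimum at the reactant end of the path at ωB97M-V/def2-TZVP//B3LYP-D3(BJ)/def2-SVP in the gas phase. For the ends of the path the calculation gives a -37.5 kcal/mol reaction energy in electronic energy between the minima at the two ends of the path at ωB97M-V/def2-TZVP//B3LYP-D3(BJ)/def2-SVP in the gas phase. As for the shift, going from B3LYP-D3(BJ)/def2-SVP to ωB97M-V/def2-TZVP//B3LYP-D3(BJ)/def2-SVP, in electronic energy in the gas phase, lowers the barrier, counted from the minimum at the reactant end of the path, by 3.0 kcal/mol.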